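`Cl[C:5]([CH:1]=[CH2:7])=[CH2:4].COC(=O)[C:8](Cl)=[CH2:9]`

The ring of atoms in which the bonds change has six members: C4, C5, C1 and C7 from one molecule, C8 and C9 from the other. The diene is `C=CC(=C)Cl`, labelled `Cl[C:5]([CH:1]=[CH2:7])=[CH2:4]`. C4 and C7 are its two methylene ends, C1 is an inner carbon carrying one hydrogen, and C5 is the other inner carbon, carrying a chlorine atom. The alkene is `C=C(Cl)C(=O)OC`, labelled `COC(=O)[C:8](Cl)=[CH2:9]`. Its C9 is a methylene end, and its C8 carries two groups: a chlorine atom and a methyl ester group, attached through the carbonyl carbon. The chlorine atom of the diene stands on C5, next to the methylene end C4, while the two groups of the alkene stand directly on C8.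

In this one step two bonds form. C7-C9 joins the methylene end next to C1 to the methylene end of the alkene. C4-C8 joins the methylene end next to C5 to the carbon that bears the chlorine atom and the ester group. C1-C5 rises to a double bond. C7-C1 drops to a single bond, C5-C4 drops to a single bond, and C9-C8 drops to a single bond. The path taken has the exo shape, with the diene s-cis.

The product is the cyclohexene `COC(=O)[C@@]1(Cl)CCC=C(Cl)C1`, labelled `COC(=O)[C@:8]1(Cl)[CH2:4][C:5](Cl)=[CH:1][CH2:7][CH2:9]1`. Every atom of the two molecules stays in it. C8 is now a ring carbon and a stereocentre, and it keeps its chlorine atom and its ester group. C5 keeps its chlorine atom and is doubly bonded to C1. One methylene carbon, C4, separates C5 from C8, and the adjacent methylene carbons C7 and C9 link C1 back to C8.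

This reaction's class has a card, which rests on 39 reactions of our own computing; each is, as drawn, a Diels-Alder reaction, and has a path that joins its two ends; all of them are computed here along the path that puts the dienophile's carbonyl, cyano or nitro group exo (away from the diene's inner carbons) and places the carbon that bears it 1,3 to the diene's substituted carbon on the new ring, and pair a 2-substituted open-chain diene with a 1,1-disubstituted alkene. At ωB97M-V/def2-TZVP//B3LYP-D3(BJ)/def2-SVP in the gas phase, all energies are electronic; a barrier counts from the separated molecules. The card's barriers have a median of 17.6 kcal/mol; eight of ten lie between 15.8 kcal/mol and 18.5 kcal/mol. With each member left out in turn, the median of the others misses its barrier by 1.0 kcal/mol on the mean and comes within two kcal/mol for 90% of them. Left out in its turn, this reaction is given 17.6 kcal/mol. Its calculated barrier is 18.4 kcal/mol. That lies at the upper edge of the span of the card's middle eight tenths. The estimate came out 0.8 kcal/mol too low, a miss about as large as the card's mean error of 1.0 kcal/mol. At the saddle point, C7-C9 measures 1.99 Å to 2.11 Å in eight of ten of the card's reactions, 2.05 Å by the card's estimate and 2.07 Å in the calculation; C4-C8 measures 2.45 Å to 2.64 Å in eight of ten of the card's reactions, 2.55 Å by the card's estimate and 2.49 Å in the calculation. Judged by how far the bond changes have come, the transition state is early.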